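Which of the two fragmentations of `CC[C@H]1OC(=O)C1(C)C` has the lower barrier, and in what do their transition states differ?

The reactant, `CC[C@H:5]1[O:2][C:1](=O)[C:9]1(C)C`, is a cyclic ester with a ring of four atoms. C5 bears an ethyl group and one hydrogen, and it is bonded to O2. O2 is the ring oxygen, and its other neighbour, C1, is the carbonyl carbon. C9 bears two methyl groups and joins C1 to C5. C9 and C5 are thus the two ring carbons that carry alkyl groups.

The ring can come apart in two ways, and each way breaks two ring bonds and leaves two molecules. One is the loss of a ketene, `CC[C@H:5]1[O:2][C:1](=O)[C:9]1(C)C>>CC[CH:5]=[O:2].C[C:9](C)=[C:1]=O`. On the loss of a ketene path C9-C5 breaks, O2-C1 breaks, C9-C1 rises to a double bond and C5-O2 rises to a double bond. The other is the loss of carbon dioxide, `CC[C@H:5]1[O:2][C:1](=O)[C:9]1(C)C>>CC[CH:5]=[C:9](C)C.O=[C:1]=[O:2]`. On the loss of carbon dioxide path C9-C1 breaks, C5-O2 breaks, C9-C5 rises to a double bond and O2-C1 rises to a double bond.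

The forecaster reasoned that a carbon-carbon single bond and an acyl-oxygen bond of an ester should be more costly to break than the weaker alkyl-oxygen bond. It thought that an aldehyde and a ketene would be much less stabilized than an alkene and carbon dioxide. The forecaster thought that the methyl groups on C9 would narrow the gap somewhat. The forecaster expected that the loss of carbon dioxide path would have the lower barrier. The forecaster guessed a definite size for the gap.

Unless something else is named, an energy here is an electronic energy at ωB97M-V/def2-TZVP on geometries from B3LYP-D3(BJ)/def2-SVP in the gas phase, and a barrier is counted from the reactant at its lowest located minimum. The blind forecast that the loss of carbon dioxide path would have the lower barrier holds: the barrier in electronic energy above the reactant at its lowest located minimum at ωB97M-V/def2-TZVP//B3LYP-D3(BJ)/def2-SVP in the gas phase on the loss of carbon dioxide path, 40.6 kcal/mol, is lower than that on the loss of a ketene path, 61.3 kcal/mol. On the size of the gap, the blind forecast of 8.0 kcal/mol for the gap by which the loss of carbon dioxide path would lie below the other, both barriers taken in electronic energy above the reactant at its lowest located minimum at ωB97M-V/def2-TZVP//B3LYP-D3(BJ)/def2-SVP in the gas phase, came out 12.7 kcal/mol too small.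

Set side by side, the barrier in electronic energy above the reactant at its lowest located minimum at ωB97M-V/def2-TZVP//B3LYP-D3(BJ)/def2-SVP in the gas phase of the loss of a ketene path lies 20.7 kcal/mol above that of the loss of carbon dioxide path. The loss of carbon dioxide path is favoured over the loss of a ketene path, of the paths computed. The same two barriers also exist at the level of the geometries: the barrier in electronic energy above the reactant at its lowest located minimum at B3LYP-D3(BJ)/def2-SVP in the gas phase on the loss of carbon dioxide path, 35.7 kcal/mol, is lower than that on the loss of a ketene path, 56.0 kcal/mol. The next comparison concerns what each fragmentation leaves behind: the reaction energy in electronic energy between the separate, relaxed molecules of the two sides at ωB97M-V/def2-TZVP//B3LYP-D3(BJ)/def2-SVP in the gas phase on the loss of carbon dioxide path, -6.5 kcal/mol, is lower than that on the loss of a ketene path, 35.8 kcal/mol.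

Now to the geometry of each transition state. Bond orders are Wiberg bond orders in the IAO basis and charges are IAO charges, at B3LYP-D3(BJ)/def2-SVP. The loss of a ketene path reaches its transition state with lengths of 2.38 Å for C9-C5 and 1.80 Å for O2-C1 at the transition state of the loss of a ketene path. The transition state of the loss of a ketene path is late. The loss of carbon dioxide path reaches its transition state with lengths of 1.78 Å for C9-C1 and 2.16 Å for C5-O2 at the transition state of the loss of carbon dioxide path. The transition state of the loss of carbon dioxide path is central, and C5-O2 is further along than C9-C1 at the transition state of the loss of carbon dioxide path.

The four ring atoms can now be taken one at a time, with the charges at the two transition states side by side. At C9, the carbon with the two methyl groups, the charge on C9 at the transition state of the loss of carbon dioxide path, -0.06 e, is more positive than that at the transition state of the loss of a ketene path, -0.13 e. At C5, the carbon with the ethyl group, the charge on C5 at the transition state of the loss of a ketene path, 0.23 e, is more positive than that at the transition state of the loss of carbon dioxide path, 0.12 e. At the carbonyl carbon C1, the charge on C1 at the transition state of the loss of a ketene path, 0.44 e, is more negative than that at the transition state of the loss of carbon dioxide path, 0.57 e. At the ring oxygen, the charge on O2 at the transition state of the loss of a ketene path, -0.41 e, is more positive than that at the transition state of the loss of carbon dioxide path, -0.53 e.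

Does the charge on O2 at the transition state go along with the barrier here?

In this pair the lower barrier in electronic energy above the reactant at its lowest located minimum at ωB97M-V/def2-TZVP//B3LYP-D3(BJ)/def2-SVP in the gas phase goes with the more negative charge on O2 at the transition state.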